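Look at the atoms that react: `c1(Sc2cccnc2)n[c:3](c2cc([nH]c2n1)CC)[Cl:5].C[NH:9]C>>c1ncc(cc1)Sc1n[c:3]([NH+:9](C)C)c2c([nH]c(c2)CC)n1.[Cl-:5]`. C3 carries Cl5, and its other two neighbours are a ring nitrogen and a ring-fusion carbon. N9 in the dimethylamine carries two methyl groups and one hydrogen, and it is neutral. What must change? C3-N9 forms and C3-Cl5 breaks. On the right of the arrow N9 keeps its hydrogen and has a formal positive charge, and Cl5 is a chloride ion with a formal negative charge. The change drawn is an attack by a neutral amine on a chlorine-bearing heteroaryl carbon.

Now, what do you call the barrier of this step? How high does it stand, in which kind of energy, and counted from where? Those are your open questions.

In this case, barriers count from the isolated molecules, in gas-phase electronic energy, unless noted. The source of structures and energies is OrbMol v2, which is a neural network potential. Take the plain number: the step has a 14.0 kcal/mol barrier, in electronic energy, above the isolated molecules. The path began from one starting conformer.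

What comes next? Free energy, with low modes treated after Grimme. What is that treatment? Each vibration's entropy lies between that of a harmonic oscillator and that of a free rotor, the softer vibration standing closer to the rotor, while zero-point energy and enthalpy stay harmonic. Free energy (low modes treated after Grimme, 1 atm and 298 K) instead of electronic energy raises the barrier counted from the separated molecules by 15.2 kcal/mol. The step now has a 29.2 kcal/mol barrier, in free energy, above the separate molecules.

Now the zero. Two partners give you two places to count from: the isolated molecules, or the pair that they form. How far apart are those two places? Counting from the two partners' complex instead of the separate molecules adds 6.2 kcal/mol to the electronic barrier. Here the step has a 20.2 kcal/mol barrier, in electronic energy, above the partners' complex. And in free energy? The saddle point carries a 23.0 kcal/mol barrier, in free energy, above the partners' complex.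

Where does the step lead? The reaction has a 6.2 kcal/mol reaction energy, in electronic energy, between the path's two minima, with the products still together as an ion pair (a count that starts at the reactant complex). The potential imitates ωB97M-V in def2-TZVPD. A correction fitted to DFT on steps of this kind lowered the energy of the saddle point by three tenths of a kcal/mol.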